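Before asking how high anything lies, look at what the drawing holds: `COC(=O)[C:3]1=[C:1](c2ccc(C#N)cc2)[CH2:2][S:7](=O)(=O)[CH2:5]1>>COC(=O)[C:3]([C:1](c1ccc(C#N)cc1)=[CH2:2])=[CH2:5].O=[S:7]=O`. The ring has five members. S7 carries two oxygen atoms and sits between two methylene carbons, C2 and C5. C2 is joined to C1, and C1 bears an aryl ring with a cyano group on it. C5 is joined to C3, and C3 bears the methyl ester group. C1 and C3 share the ring double bond. From the two sides of the arrow, C2-S7 and C5-S7 break. C2-C1 rises to a double bond, C3-C5 rises to a double bond, and C1-C3 drops to a single bond.

As drawn, from left to right, this step is a cheletropic loss of sulfur dioxide from a 3-sulfolene to a diene.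

What could one say from this alone? The forecaster reasoned that a heavy cost should come from both carbon-sulfur bonds breaking in concert. It expected the aryl and ester groups to temper that cost by conjugating with the developing diene. The forecaster concluded that the step should be uphill in electronic energy. It argued that two carbon-sulfur bonds would be traded for one further carbon-carbon double bond and the strong bonding in sulfur dioxide.

Which height is meant, though, when someone says "the barrier"? That has to be fixed first. The level is ωB97M-V/def2-TZVP//B3LYP-D3(BJ)/def2-SVP in the gas phase and the energies are given in electronic energy, unless something else is named; a barrier is counted from the reactant at its lowest located minimum. On that footing, the calculation finds a 33.4 kcal/mol barrier in electronic energy above the reactant at its lowest located minimum at ωB97M-V/def2-TZVP//B3LYP-D3(BJ)/def2-SVP in the gas phase. The blind forecast of 34.0 kcal/mol for the barrier in electronic energy above the reactant at its lowest located minimum at ωB97M-V/def2-TZVP//B3LYP-D3(BJ)/def2-SVP in the gas phase lies 0.6 kcal/mol over the calculated value and counts as a hit.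

Is the bare electronic number the one to quote? Adding the vibrations at the zero point brings a 31.3 kcal/mol barrier in electronic energy with zero-point energy above the reactant at its lowest located minimum at ωB97M-V/def2-TZVP//B3LYP-D3(BJ)/def2-SVP in the gas phase. The enthalpy of activation is the heat taken up at constant pressure in going from the reactant to the transition state. For this quantity the calculation has a 31.7 kcal/mol barrier in enthalpy above the reactant at its lowest located minimum at ωB97M-V/def2-TZVP//B3LYP-D3(BJ)/def2-SVP in the gas phase. What of free energy? The harmonic treatment yields a 30.5 kcal/mol barrier in free energy (harmonic, 1 atm) above the reactant at its lowest located minimum at ωB97M-V/def2-TZVP//B3LYP-D3(BJ)/def2-SVP in the gas phase. Does the handling of the low modes matter? Treating them by Grimme's scheme yields a 30.8 kcal/mol barrier in free energy (low modes after Grimme, 1 atm) above the reactant at its lowest located minimum at ωB97M-V/def2-TZVP//B3LYP-D3(BJ)/def2-SVP in the gas phase. And the standard state? A molar reference leaves us with a 30.5 kcal/mol barrier in free energy (harmonic, 1 M) above the reactant at its lowest located minimum at ωB97M-V/def2-TZVP//B3LYP-D3(BJ)/def2-SVP in the gas phase. With the Grimme treatment, the same reference brings a 30.8 kcal/mol barrier in free energy (low modes after Grimme, 1 M) above the reactant at its lowest located minimum at ωB97M-V/def2-TZVP//B3LYP-D3(BJ)/def2-SVP in the gas phase.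

Where does the step lead? The path ends with a reaction energy in electronic energy between the minima at the two ends of the path at ωB97M-V/def2-TZVP//B3LYP-D3(BJ)/def2-SVP in the gas phase that comes to 10.9 kcal/mol. The geometry's own functional shows a reaction energy in electronic energy between the minima at the two ends of the path at B3LYP-D3(BJ)/def2-SVP in the gas phase that comes to -2.1 kcal/mol. The separated products show a reaction energy in electronic energy between the separate, relaxed molecules of the two sides at ωB97M-V/def2-TZVP//B3LYP-D3(BJ)/def2-SVP in the gas phase that comes to 16.3 kcal/mol. The blind forecast of 15.0 kcal/mol for the reaction energy in electronic energy between the separate, relaxed molecules of the two sides at ωB97M-V/def2-TZVP//B3LYP-D3(BJ)/def2-SVP in the gas phase lies 1.3 kcal/mol under the calculated value and counts as a hit.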